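The forecaster could see the two drawn molecules, the list of bonds that change and the exo shape of the transition state; it could see no energy, no length and no bond order from the calculation. The reaction is `C/[N+:7]([CH2-:4])=[CH:8]\C#N.FC(F)(F)[CH:3]=[CH2:9]>>C[N:7]1[CH2:4][CH2:9][C@H:3](C(F)(F)F)[C@H:8]1C#N`, and partner A is `[CH2-:4]/[N+:7](C)=[CH:8]/C#N`, which bears C4, N7 and C8, and partner B is `[CH2:9]=[CH:3]C(F)(F)F`, which bears C3 and C9. As drawn, C4 is a methylene end with a formal negative charge, N7 bears a methyl group and a formal positive charge, and C8 bears the cyano group. In the alkene, C9 is the unsubstituted end and C3 bears the trifluoromethyl group. The bonds C8-C3 and C4-C9 form, and the product `CN1CC[C@H](C(F)(F)F)[C@H]1C#N` holds a five-membered ring.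

The forecaster reasoned that C4 would be the more nucleophilic end of the three-atom unit. It thought that the cyano group on C8 would spread out charge and make that end less reactive. To the forecaster, the trifluoromethyl group should polarise the double bond so that C9 would be the carbon most open to attack. From this the forecaster expected C4-C9 to be the shorter of the two forming bonds at the saddle point and C8-C3 the longer one. For the barrier, the forecaster argued that additions of this kind should be easy in themselves. It reasoned that the cyano group would stabilise the three-atom unit, and it judged that the alkene would be only partly activated. It also assumed that joining two molecules into one would carry an entropy cost, and it expected this cost to add to the electronic barrier. The forecaster concluded that both forming bonds would still be long against those of the finished ring, that the reactants would be largely intact, and that the transition state would be early.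

The geometry comes before the energies. The optimised saddle point has C8-C3 at 2.55 Å at the transition state. The forecast of 2.45 Å for C8-C3 came out 0.10 Å too short, which counts as a hit. The other forming bond appears there as C4-C9 at 2.39 Å. On this second distance, the forecast of 2.15 Å for C4-C9 came out 0.24 Å too short. Once the ring is closed, the path shows C8-C3 at 1.57 Å at the product end of the path and C4-C9 at 1.55 Å.

The next question is how far the bonding has changed at the saddle point. For what comes now, the bond orders are of Wiberg's kind, in the IAO basis and the charges are IAO charges, at B3LYP-D3(BJ)/def2-SVP. The calculation finds a C8-C3 bond order of 0.19 at the transition state and a C4-C9 bond order of 0.27. Within the two partners it finds a C3-C9 bond order of 1.67 and a C4-N7 bond order of 1.38. On average the two forming bonds stand at 19% of their change in bond order. As to the place of the saddle point along the path, the blind forecast that the transition state would be early holds: the saddle point is early. In terms of charge, partner A has given up 0.13 e of charge at the transition state.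

The energies remain. By convention, barriers are counted from the separated molecules; unless something else is named they are given in free energy (low modes after Grimme, 1 atm), in the gas phase, at ωB97M-V/def2-TZVP//B3LYP-D3(BJ)/def2-SVP. Bending each partner into its shape at the saddle point has a price, and the electronic distortion energy of partner A at B3LYP-D3(BJ)/def2-SVP in the gas phase, 5.5 kcal/mol, and that of partner B, 4.6 kcal/mol, are about the same. Against this cost stands an electronic interaction energy of -15.6 kcal/mol between the two distorted partners at the transition state at B3LYP-D3(BJ)/def2-SVP in the gas phase. Ring formation as a whole comes with a reaction energy of -47.5 kcal/mol in free energy (low modes after Grimme, 1 atm) between the separate, relaxed molecules of the two sides at ωB97M-V/def2-TZVP//B3LYP-D3(BJ)/def2-SVP in the gas phase. The climb to the saddle point is a barrier in free energy (low modes after Grimme, 1 atm) above the separated molecules at ωB97M-V/def2-TZVP//B3LYP-D3(BJ)/def2-SVP in the gas phase that comes to 13.2 kcal/mol. The blind forecast of 23.0 kcal/mol for the barrier in free energy (low modes after Grimme, 1 atm) above the separated molecules at ωB97M-V/def2-TZVP//B3LYP-D3(BJ)/def2-SVP in the gas phase came out 9.8 kcal/mol too high.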